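How do I read this step from its structures, and what does its barrier come to in two kinds of calculation?

Start with the drawing, and with the groups that sit on the reacting atoms: `N[C:7](C[NH:5][C:6](=O)O)=[O:8]>>N[C@@:7]1([O:8][C:6](=O)O)C[NH:5]1`. What is called its class here: steps of two public data sets, computed anew, whose bonds form, break and change in order between the same elements and in the same pattern as this one's.

The reactant is a short chain with a functional group at each end. C7 is the carbon of a primary amide: it carries an amino group, the doubly bonded O8 and a methylene group. That methylene group leads straight to N5, which bears one hydrogen. N5 is also the nitrogen of a carbamic acid: it is bonded to C6, and C6 carries a doubly bonded oxygen and a hydroxyl group. Read along the chain, one methylene carbon separates C7 from N5, while N5 and C6 are directly bonded. O8 and C6 lie apart in the reactant, with C7, the methylene carbon and N5 between them.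

Now set the two sides against each other. Four bonds change. N5-C6 breaks, which takes the acid carbon off the nitrogen. N5-C7 forms, joining that nitrogen to the amide carbon. C6-O8 forms, placing the acid carbon on the oxygen of the amide. C7-O8 drops to a single bond. The drawing shows every hydrogen staying on its atom, and the amino group on C7 and the hydroxyl group on C6 stay in place as well. At the saddle point N5, C6, O8 and C7 form a ring of four atoms.

The product has two new features: a three-membered ring made of C7, the methylene carbon and N5, and a carbonate group attached through O8. C7 now bears the amino group and O8 beside its two ring bonds, and it is drawn as a stereocentre.

Electronic energies in the gas phase, barriers from the minimum at the reactant end of the path; both levels on geometries from B3LYP-D3(BJ)/def2-SVP.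

Between M06-2X/def2-TZVP and ωB97M-V/def2-TZVP this step's barrier moves by -0.3 kcal/mol: from 81.3 kcal/mol to 81.0 kcal/mol.

In its class, 96 steps computed alike, the same change comes to -0.6 kcal/mol in the median and to between -2.4 kcal/mol and +0.5 kcal/mol in eight of ten: this step lies inside that span.

A next step of this class computed alike: its barrier at M06-2X/def2-TZVP plus the class's median, give or take 1.8 kcal/mol, is what to expect at ωB97M-V/def2-TZVP: it held in eight of ten or more of these steps.

This step's own sum, 80.7 kcal/mol, misses its barrier at ωB97M-V/def2-TZVP by 0.3 kcal/mol: within the allowance; without the median added the miss is 0.3 kcal/mol; this step is one of the 96 steps counted.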